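`[Ni:4]([Cl:3])([CH2:5][CH2:1]c1c(C(NCc2ccc(C(C)(C)C)cc2)=O)n(C)nc1CC)<-[C:6]1N(C=CN1c1c(C)cc(C)cc1C)c1c(C)cc(C)cc1C`

We begin at Ni4, where the chain C5-C1 is attached through C5, and C1 carries a pyrazole ring. That five-membered ring holds a methyl group on one nitrogen, an ethyl group on one ring carbon next to C1, and on the other ring carbon next to C1 an amide whose nitrogen bears a benzyl group with a tert-butyl group on its benzene ring. We put the whole step on the board: `[Ni:4]([Cl:3])([CH2:5][CH2:1]c1c(C(NCc2ccc(C(C)(C)C)cc2)=O)n(C)nc1CC)<-[C:6]1N(C=CN1c1c(C)cc(C)cc1C)c1c(C)cc(C)cc1C>>[NiH:4]<-1([Cl:3])(<-[C:6]2N(c3c(C)cc(C)cc3C)C=CN2c2c(C)cc(cc2C)C)<-[CH:1](c2c(C(=O)NCc3ccc(cc3)C(C)(C)C)n(C)nc2CC)=[CH2:5]1`. In the starting complex Ni4 bears a dimesityl imidazolylidene carbene and chloride. Though it is not drawn, at the start H1 and C1 are already held by Ni4, an agostic contact. The step is the loss of a beta hydrogen from a nickel alkyl to the metal. As drawn, Ni4-H1 forms, and C1-H1 breaks; C1 joins Ni4 as part of the bound alkene. OrbMol v2 (a neural network potential) gave both energies and geometries. On Ni4, C5 lies opposite C6 at the start and the former H1 opposite Cl3 at the end; rearranged forms were not computed.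

The forecaster was given the drawing, the kind of step, the method and a note on the starting form, and no number. The forecaster reasoned that the start was already well along the path, with most of the cost of bringing the hydrogen to the metal paid and only the full transfer of H1 and the turning of C5-C1 into a side-on alkene left to do. It took nickel's small radius and the strong contact as holding H1 near the metal, which pointed to an easier climb. It also judged that the pyrazole ring on C1 helped, by conjugating with the developing alkene and by carrying partial positive charge at C1 as the hydrogen left. Against that, it weighed the strongly donating carbene, which weakened the nickel-alkyl bond yet offered the new hydride a reasonably comfortable place. It added a little strain, as the bulky mesityl groups and the crowded C1 had to twist for the alkene to align in the coordination plane. The forecaster judged nickel-hydrogen bonds fairly weak, and it expected a roughly level or slightly uphill step with a low barrier from the agostic minimum. It pictured the saddle point with Ni4-H1 almost a finished hydride bond, slightly longer than its final value.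

Now we go to the board and write the lengths, starting with the contact at the metal. In the reactant form C1-H1 measures 1.20 Å, and in the reactant form Ni4-C1 stands at 2.14 Å. In the reactant form Ni4-H1 is 1.67 Å, at the saddle point 1.44 Å, in the product form 1.45 Å. On Ni4-H1 at the transition state the forecaster said 1.48 Å, which is 0.04 Å too long. The saddle-point length of C1-H1 is left out, as the method fixes it less well. Next we follow the chain that becomes the alkene. Ni4-C5 moves from 1.88 Å in the reactant form to 2.02 Å at the saddle point, and at the transition state C5-C1 is 1.39 Å; it is 1.49 Å in the reactant form and 1.36 Å in the product form. Then we turn to the two groups that stay on Ni4 throughout. At the transition state Ni4-C6 measures 1.91 Å; it is 1.97 Å in the reactant form and 1.88 Å in the product form. In the reactant form Ni4-Cl3 is 2.18 Å, at the transition state 2.24 Å, in the product form 2.25 Å.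

With the lengths on the board, we move to the energies. OrbMol v2 aims to copy ωB97M-V/def2-TZVPD, and a small network trained at this level on like steps corrected its electronic energies. All three points were computed with paired spins, as a singlet. Barriers are counted from the starting form, as gas-phase electronic energy. Here we read off a climb of 5.1 kcal/mol to the saddle point. A single starting conformer lies behind the barrier. The guess for the barrier, 7.0 kcal/mol, lay 1.9 kcal/mol too high. End minus start comes to -0.4 kcal/mol, and the two count as level. Zero-point energy is left out of the electronic energies, and a hydrogen moves in this step. The earlier and later steps of the cycle were not computed.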